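`C=[CH:7]/[CH:6]=[C:1](/N)[NH:5]C`

C1 of the reactant carries two nitrogen groups, a plain amino group and the methylamino group whose nitrogen is N5, and C6, next to it, carries the vinyl group through C7: `C=[CH:7]/[CH:6]=[C:1](/N)[NH:5]C>>C=[CH:7][NH:5]C.N[C:1]#[CH:6]`. This step is classed by the bonds that change in it: a carbon-nitrogen bond forms, a carbon-carbon bond breaks, a carbon-nitrogen bond breaks and a carbon-carbon double bond becomes a triple bond; the other members are steps that start from one molecule, taken from a public data set and computed anew, that share this pattern. Of a structure only the changing bonds, and which of them have an atom in common, decide on membership; 10 non-hydrogen atoms is the largest member's size.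

N5 bears one hydrogen and a methyl group beside its bond to C1. C6 bears one hydrogen, and C7 bears one hydrogen and a double bond to the methylene end. The drawing places N5 and C7 on the same side of the C1-C6 double bond. The step splits one molecule into two. The new bond N5-C7 forms, N5-C1 breaks, and C6-C7 breaks as well. C1-C6 rises to a triple bond. At the saddle point, N5, C1, C6 and C7 stand in a ring of four atoms. In the product `C=[CH:7][NH:5]C`, the new bond is N5-C7, and N5 now carries the vinyl group. In the product `[CH:6]#[C:1]N`, the new feature is the triple bond, with C1 bearing the amino group and C6 its one hydrogen.

Measured from the minimum at the reactant end of the path, the two barriers share one level, B3LYP-D3(BJ)/def2-SVP in the gas phase, which also gave geometries and harmonic frequencies; in this class one molecule passes through the saddle point. Zero-point energy is what a molecule's vibrations keep at absolute zero; a barrier takes in its change from starting point to saddle point. A correction of -2.2 kcal/mol leads from this step's barrier of 99.5 kcal/mol in electronic energy to 97.3 kcal/mol with zero-point energy. Among 50 steps of this class the correction runs from -3.8 kcal/mol to -2.2 kcal/mol in four cases of five, with -2.8 kcal/mol as its median; the step told here lies at the upper end of that range. With 2.8 kcal/mol taken off, the electronic barrier met the barrier with zero-point energy within 1.0 kcal/mol in at least four of five counted steps; the same serves for a further step of the class. Checked on this step itself: 96.7 kcal/mol from the rule, 97.3 kcal/mol from the calculation, a distance of 0.6 kcal/mol, inside the margin.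

How often such an estimate holds was counted on some computed cases of the class; for further cases it may hold less often.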